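`C[C:5](=[O:6])[C:4](c1ccco1)=[C:3]=[O:10].C[CH:1]=[O:9]>>C[C:5]1=[C:4](c2ccco2)[C:3](=[O:10])[O:9][C@H:1](C)[O:6]1`

`COC(OC)[C:4](=[C:3]=[O:10])[C:5](C)=[O:6].C[CH:1]=[O:9]>>COC(OC)[C:4]1=[C:5](C)[O:6][C@H:1](C)[O:9][C:3]1=[O:10]`

Taken from left to right as drawn, the one reaction is a [4+2] cycloaddition of an alpha-oxoketene with a carbonyl compound to a 1,3-dioxin-4-one and so is the other.

The 2-furyl member and the dimethoxymethyl member both have acetaldehyde on the left-hand side, with carbonyl carbon C1 and carbonyl oxygen O9. The second molecule on that side is in each case an alpha-oxoketene: an acetyl group, with carbonyl carbon C5 and oxygen O6, stands on C4, and C4 is doubly bonded to the ketene carbon C3, which carries O10. The right-hand side is in each case one molecule with a six-membered ring. Its ring atoms run O6, C1, O9, C3, C4, C5. Two bonds are new on this side: O6-C1 and C3-O9 form. C5-C4 rises to a double bond. O6-C5 drops to a single bond, C4-C3 drops to a single bond, and C1-O9 drops to a single bond. The one changed group is the substituent on C4. The 2-furyl member carries a furan ring, joined through the carbon next to its ring oxygen; the dimethoxymethyl member carries a carbon bearing two methoxy groups and one hydrogen. On the left-hand side this group stands on the terminal carbon of the ketene unit, on the right-hand side on the ring carbon between C3 and C5. In both members it thus sits directly on an atom whose bonds change.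

Only the medium changes; the reaction energies stay electronic and at B3LYP-D3(BJ)/def2-SVP; reactants and products keep their gas-phase structures, and the solvent model is applied to these in a single-point calculation; which member has the lower, that is the more negative, reaction energy is said only for differences above 1.0 kcal/mol; one definition serves both members: right-hand side less left-hand side, taken between the separate, relaxed molecules of the two sides. The reaction energies in the gas phase are -36.6 kcal/mol (the 2-furyl member) and -35.4 kcal/mol (the dimethoxymethyl member), so that the 2-furyl member lies 1.2 kcal/mol lower. The 2-furyl member's reaction energy in a conductor-like polarizable continuum model of toluene amounts to -35.5 kcal/mol, the dimethoxymethyl member's to -34.3 kcal/mol; the 2-furyl member's reaction energy is the lower of the two, by 1.2 kcal/mol. Subtracting the 2-furyl member's reaction energy from the dimethoxymethyl member's gives the energy of a formal exchange: the dimethoxymethyl member's reaction forwards, the 2-furyl member's backwards. On going from the gas phase to the conductor-like model of toluene the reaction energy of the 2-furyl member shifts by +1.1 kcal/mol, the one of the dimethoxymethyl member by +1.1 kcal/mol; the difference is +1.2 kcal/mol both times: unchanged to the tenth. From 468 reactions of this class 824 pairs were formed and counted: this change of medium shifts a reaction energy by 0.9 kcal/mol and the difference within a pair by 0.3 kcal/mol, median sizes; in eight pairs out of ten the difference changes by at most 0.6 kcal/mol; 551 pairs can be ranked in the gas phase, and in the conductor-like model of toluene the ranking is unchanged in 524, reversed in none and lost, as too close, in 27; that count includes this pair. On a further pair from this class, no correction is applied: the difference in the gas phase is taken over in the conductor-like model of toluene, and eight times out of ten that misses by 0.6 kcal/mol or less; in 524 of the 551 ranked pairs the lower member stays the same; one reaction energy alone shifts by 0.9 kcal/mol in the median, at least double the 0.3 kcal/mol of a difference; the counts compare one setting with the other and give no verdict on the continuum model. The rule holds exactly here: the difference is the same to the tenth at both settings; in the gas phase as in the conductor-like model of toluene, the lower reaction energy belongs to the 2-furyl member.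

How often such an estimate holds was counted on some computed cases of the class; for further cases it may hold less often.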